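Notes to self on what is attached where in `N#C[C:3]1=[C:8](C#N)[C@@H:6]2[CH2:11][CH2:1][C@H:2]1[CH:4]=[C:7]2c1ccccc1Cl>>N#C[c:3]1[c:8](C#N)[cH:6][c:7](-c2ccccc2Cl)[cH:4][cH:2]1.[CH2:11]=[CH2:1]`: C3 and C8 each carry a cyano group, C7 carries an ortho-chlorophenyl group, and C4, next to C7, carries one hydrogen. The step drawn here, read from left to right, is a retro-Diels-Alder loss of an alkene from a bicyclooctadiene to an arene.

The reactant `N#C[C:8]1=[C:3](C#N)[C@@H:2]2[CH:4]=[C:7](c3ccccc3Cl)[C@H:6]1[CH2:11][CH2:1]2` is a bicyclic skeleton with two bridgehead carbons, C2 and C6, each bearing one hydrogen. Three two-carbon bridges join them. One bridge is C3 and C8, double-bonded to each other, with C3 on C2 and C8 on C6, so the two cyano groups stand on neighbouring carbons. The second bridge is C4 and C7, also double-bonded, with C4 on C2 and C7 on C6. The aryl group on C7 is therefore one bond away from bridgehead C6, the same bridgehead that holds C8. The third bridge is saturated: two methylene carbons, C1 on C2 and C11 on C6.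

Two bonds break: C6-C11 and C2-C1, the two that tie the saturated bridge to the bridgeheads. C1-C11 then rises to a double bond, and that bridge leaves as ethene, `C=C`. C6-C8, C6-C7, C3-C2 and C2-C4, all single as drawn in the reactant, gain double-bond character, while C8-C3 and C4-C7 give up double-bond character. New in `N#C[c:3]1[cH:2][cH:4][c:7](-c2ccccc2Cl)[cH:6][c:8]1C#N` is the benzene ring through C2, C3, C8, C6, C7 and C4, and C2 and C6 now bear just their hydrogen as ring carbons. The ortho-chlorophenyl group and both cyano groups stay on the carbons that held them.

Geometries from B3LYP-D3(BJ)/def2-SVP; on them electronic energies in the gas phase, barriers from the reactant at its lowest located minimum. This step's barrier is 32.4 kcal/mol at B3LYP/def2-SVP and 31.1 kcal/mol at B3LYP-D3(BJ)/def2-SVP: it moves by -1.3 kcal/mol. Among the 111 steps of its class computed alike the median move is -1.1 kcal/mol; between -1.5 kcal/mol and -0.8 kcal/mol lie eight of ten: this step lies inside that span. What to allow for on a next step of this class computed alike: 0.4 kcal/mol around the barrier at B3LYP/def2-SVP with the class's median added, as in eight of ten or more of these steps. This step's own sum, 31.3 kcal/mol, misses its barrier at B3LYP-D3(BJ)/def2-SVP by 0.2 kcal/mol: within the allowance; with nothing added the two barriers lie 1.3 kcal/mol apart; this step is itself among the 111 steps counted.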